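The reaction as drawn, `C/[C:2](C1OCCO1)=[S+:7]\[O-:1].C[C:8]#[C:6]Br>>C[C@:2]1(C2OCCO2)[S:7][O:1][C:8](C)=[C:6]1Br`, has a methyl group and a dioxolane ring on C2, the carbon of the sulfine, while the alkyne carries a methyl group on C8 and a bromine atom on C6. As drawn, from left to right, this step is a 1,3-dipolar cycloaddition of a sulfine (a thiocarbonyl oxide) to an alkyne. This sulfine has two forms, and this step starts from the one with the larger group on carbon across from the oxygen; its barrier and reaction energy count from that form alone. In the sulfine, C2 is double-bonded to S7, which bears a formal positive charge, and O1 bears a formal negative charge. The dioxolane ring is joined to C2 through its carbon between the two oxygen atoms. Neither alkyne carbon bears a hydrogen atom. Two bonds form: C2-C6 joins the sulfine carbon to the bromine-bearing alkyne carbon, and O1-C8 joins the oxygen to the methyl-bearing alkyne carbon. C2-S7 drops to a single bond, and C6-C8, a triple bond in the alkyne, is a double bond in the product. The product `C[C:8]1=[C:6](Br)[C@@:2](C)(C2OCCO2)[S:7][O:1]1` is a neutral ring of five atoms, C2, S7, O1, C8 and C6, with sulfur bonded to oxygen. C2 is a stereocentre there, bonded to its methyl group, the dioxolane ring, S7 and C6. One level serves throughout, B3LYP-D3(BJ)/def2-SVP, and the energies are electronic; the structures are the gas-phase ones throughout, and a solvent model is laid on them in single-point calculations; a barrier is counted from the separated molecules. For this step the calculation gives a barrier of 12.8 kcal/mol in the gas phase and of 14.6 kcal/mol in a conductor-like polarizable continuum model of toluene, a shift of +1.8 kcal/mol with the change of medium. Among the steps counted for the class, 695 in all, the median of the shifts is +1.7 kcal/mol, and +0.9 kcal/mol to +2.3 kcal/mol is the span of eight in ten; this step, itself counted, lies within that span. If a further step of this class is in question, to get the barrier in the conductor-like model of toluene, add 1.7 kcal/mol to the one in the gas phase; the margin on that is 0.8 kcal/mol, the span's greatest distance from the median; the margin speaks of the shift alone and leaves open whether the continuum model is right. On the present step 12.8 kcal/mol plus 1.7 kcal/mol comes out at 14.5 kcal/mol; computed in the conductor-like model of toluene, the barrier is 14.6 kcal/mol; the gap, 0.1 kcal/mol, lies inside the margin; with nothing added the gap would be 1.8 kcal/mol. A basis as small as def2-SVP describes oxidised sulfur poorly. With the geometries unchanged, a better level, ωB97M-V/def2-TZVP, gives this step a gas-phase barrier of 23.1 kcal/mol.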